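Bonds to make in `CC1(C)CC(=O)[N-:6][N+:3]1=[CH2:4].C/[CH:1]=[N:9]/C>>CC1(C)CC(=O)[N:6]2[N:3]1[CH2:4][C@H:1](C)[N:9]2C`: C4-C1 and N6-N9, so two bonds form. Nothing drawn breaks outright, but C4-N3 and C1-N9, both drawn double, each drops to a single bond. The step drawn here, read from left to right, is a 1,3-dipolar cycloaddition of an azomethine imine to an imine. This way round is one of two ways in which these two partners could add; calculation alone does not settle which way such partners take in an experiment. For these notes, partner A is `[CH2:4]=[N+:3]1[N-:6]C(=O)CC1(C)C`, which bears N3, C4 and N6, and partner B is `C/[CH:1]=[N:9]/C`, which bears C1 and N9.

What sits around the reacting atoms? C4 is a bare methylene end on N3. N3 also carries the ring carbon with two methyl groups, and N6 carries the ring carbonyl carbon. On the other molecule, C1 has a methyl group and one hydrogen, and N9 has a methyl group. The drawn product gains a second five-membered ring through N3, C4, C1, N9 and N6, and both rings share N3-N6.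

Open questions: do the two new bonds grow in step, and if they differ, which one has come further? Which way does charge move? How high is the climb? Reminder to self: by bond order is meant the Wiberg bond order in the IAO basis, by charge the IAO charge, at B3LYP-D3(BJ)/def2-SVP.

The optimised transition state, with a single imaginary frequency of 480i cm-1, has lengths of 1.92 Å for C4-C1 and 2.23 Å for N6-N9 at the transition state. Its shape is endo: the methyl group on C1 points to the side of N3, and the reacting atoms form a ring of five atoms. For comparison, the path ends with a C4-C1 distance of 1.56 Å at the product end of the path and an N6-N9 distance of 1.37 Å.

On the question of the two new bonds, at the transition state, C4-C1 is further along than N6-N9. In numbers, the bond order of N6-N9 at the transition state, 0.30, is smaller than that of C4-C1, 0.56. Measured against the whole path, C4-C1 stands at 58% of its change in bond order at the transition state, and N6-N9 stands at 29% of its change in bond order. For the bonds present from the start, the calculation has C4-N3 with a bond order of 1.25, C1-N9 with a bond order of 1.40 and N3-N6 with a bond order of 1.26.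

Where does this point lie between the two ends? Here the two forming bonds have made 43% of their change in bond order on average, and this is a central transition state.

Now the electrons. Which frontier orbital pair lies closer? The orbital energies say that the gap from the HOMO of partner A to the LUMO of partner B at B3LYP-D3(BJ)/def2-SVP, 6.2 eV, is larger than the gap from the HOMO of partner B to the LUMO of partner A at B3LYP-D3(BJ)/def2-SVP, 5.2 eV. And the actual flow at the saddle point? In the calculation, partner A has given up 0.09 e of charge at the transition state, and partner B has taken up 0.09 e of charge at the transition state.

That leaves the energy profile. One convention to note: unless something else is named, an energy here is an electronic energy at PBE0-D3(BJ)/def2-TZVP on geometries from B3LYP-D3(BJ)/def2-SVP in the gas phase and a barrier is counted from the separated molecules. Reaching the transition state takes a 20.3 kcal/mol barrier in electronic energy above the separated molecules at PBE0-D3(BJ)/def2-TZVP//B3LYP-D3(BJ)/def2-SVP in the gas phase. The step ends with a -13.1 kcal/mol reaction energy in electronic energy between the separate, relaxed molecules of the two sides at PBE0-D3(BJ)/def2-TZVP//B3LYP-D3(BJ)/def2-SVP in the gas phase.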